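In the reaction `C/[CH:4]=[CH:2]/[CH2:5][O:8]/[CH:7]=[CH:9]/Br>>C[C@@H:4]([CH:2]=[CH2:5])[C@@H:9](Br)[CH:7]=[O:8]`, the reactant is an ether whose oxygen O8 joins two carbon chains. On one side stands C5, a methylene group bonded to C2; C2 is doubly bonded to C4, and C4 bears a methyl group. On the other side stands C7, doubly bonded to C9, and C9 bears a bromine atom. The reactant is thus an allyl vinyl ether with a methyl group at the allyl terminus C4 and a bromine atom at the vinyl terminus C9, and the reaction as drawn is a Claisen rearrangement.

Setting the two sides of the reaction against each other reveals which bonds change. The end carbons C4 and C9 are separate in the reactant and bonded in the product, so C9-C4 forms. O8 is bonded to C5 in the reactant and is free of it in the product, so O8-C5 breaks. At the oxygen end of the chain, C7-O8 rises to a double bond and C9-C7 drops to a single bond, which makes C7 the carbon of an aldehyde group. At the other end, C5-C2 rises to a double bond and C2-C4 drops to a single bond, which leaves C5 as the methylene end of a vinyl group on C4. One bond forms, one breaks, and both double bonds shift along the chain. The methyl group stays on C4 and the bromine atom stays on C9, and each of these two carbons is a stereocentre in the product as drawn. At the saddle point the reacting atoms form a ring of six atoms, in a chair shape.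

Each number in a solvent rests on single points at the gas-phase geometries, in electronic energy at B3LYP-D3(BJ)/def2-SVP, and is set against the gas phase; the barrier is counted from the minimum at the reactant end of the path; up to 0.5 kcal/mol counts as about the same. For this step the calculation gives a barrier of 22.6 kcal/mol in the gas phase. For acetonitrile, the conductor-like model lowers the barrier by 0.8 kcal/mol; SMD lowers it by 0.4 kcal/mol: the second counts as about the same as in the gas phase. For toluene, the conductor-like model lowers the barrier by 0.4 kcal/mol; SMD lowers it by 0.1 kcal/mol: both count as about the same as in the gas phase. In the conductor-like model the barrier comes out about the same in acetonitrile and in toluene: 0.4 kcal/mol apart. Charges are IAO charges. The labelled atoms are C4, C2, C5, O8, C7 and C9, the chain that links the carbon bearing the methyl group to the carbon bearing the bromine atom: at them C9-C4 forms, O8-C5 breaks, C7-O8 rises to a double bond, C5-C2 rises to a double bond, C9-C7 drops to a single bond and C2-C4 drops to a single bond. At the transition state the labelled atoms bear 0.16 e more charge, signs aside, than at the reactant end of the path. Take the 2,962 steps computed alike whose labelled atoms bear over 0.10 e more charge, signs aside, at the transition state: in every 100 of them acetonitrile in the conductor-like model lowers the barrier in 71, leaves it about the same in 20 and raises it in 9; this step is among the 71 with the lower barrier; in SMD acetonitrile leaves this step's barrier about the same.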